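`C[C:4](=O)[O:7]/[CH:5]=[CH:3]\[CH:2]=[N:9]\c1ccoc1`

The bond N9-C4 has to be made and the bond O7-C4 has to be broken in `C[C:4](=O)[O:7]/[CH:5]=[CH:3]\[CH:2]=[N:9]\c1ccoc1>>C[C:4](=O)[N:9](c1ccoc1)/[CH:2]=[CH:3]\[CH:5]=[O:7]`. As drawn, from left to right, this step is a 1,5-shift of an acyl group from oxygen to nitrogen. The reactant is an open chain: O7 is singly bonded to C5, C5 is doubly bonded to C3, C3 is singly bonded to C2, and C2 is doubly bonded to N9. O7 and C2 stand on the same side of the double bond between C5 and C3, and C5, C3 and C2 each bear one hydrogen. At one end of the chain, O7 is the ester oxygen of an acetate group, whose carbonyl carbon C4 also bears a methyl group and a carbonyl oxygen. At the other end, N9 is an imine nitrogen bearing a furan ring. In the product, N9 is an amide nitrogen bearing the acetyl group, the furan ring and C2. C2-C3 rises to a double bond and N9-C2 drops to a single bond. C3-C5 drops to a single bond and C5-O7 rises to a double bond. C5 is now an aldehyde carbon. On geometries from B3LYP-D3(BJ)/def2-SVP throughout: electronic energies in the gas phase, with barriers from the reactant at its lowest located minimum. 13.5 kcal/mol at B3LYP-D3(BJ)/def2-SVP, 15.6 kcal/mol at B3LYP-D3(BJ)/def2-TZVP: this step's barrier moves by +2.1 kcal/mol between the two. Over 146 steps of the class, computed alike, that change has a median of +2.0 kcal/mol; its middle eight tenths run from +0.8 kcal/mol to +2.7 kcal/mol: this step lies inside that span. For a next step computed alike expect the barrier at B3LYP-D3(BJ)/def2-TZVP within 1.2 kcal/mol of its barrier at B3LYP-D3(BJ)/def2-SVP plus the class's median: in the class itself that held for eight of ten or more of the steps. If nothing is added, this step's barrier at B3LYP-D3(BJ)/def2-SVP is 2.1 kcal/mol off the one at B3LYP-D3(BJ)/def2-TZVP; with the median added the sum reads 15.5 kcal/mol and misses by 0.1 kcal/mol: within the allowance. This step is itself among the 146 steps counted.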